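The bond that has to be broken in `C[C:8]1=[CH:2][S:7][C@H:5]1c1ccoc1>>C/[C:8]([CH:2]=[S:7])=[CH:5]\c1ccoc1` is S7-C5, and no pair of atoms apart on the left has to be joined on the right. The step drawn here, read from left to right, is a four-electron ring opening of a 2H-thiete. The reactant is a four-membered ring of S7, C2, C8 and C5, with its double bond between C2 and C8. C2 carries one hydrogen, and C8 carries a methyl group. C5 is a stereocentre bearing one hydrogen and a furan ring, joined through a furan carbon that has no bond to the ring oxygen. The product is an open chain. S7 is a terminal atom in it, bonded to C2 alone, and S7-C2 rises to a double bond, giving a thioaldehyde whose carbon C2 keeps its hydrogen. C2-C8 drops to a single bond. C8-C5 rises to a double bond, and C5 is no stereocentre in the product. That double bond is drawn with a defined geometry: the furan ring on C5 stands on the same side as the methyl group on C8, and C2 stands opposite. Barriers are heights above the reactant at its lowest located minimum; nothing was optimised in a solvent model: the gas-phase geometries are kept, and the energy in such a model is computed on them as they are; all barriers rest on electronic energies from B3LYP-D3(BJ)/def2-SVP. In the gas phase this step's barrier is 17.3 kcal/mol; in a conductor-like polarizable continuum model of toluene it is 16.2 kcal/mol; that makes a shift of -1.1 kcal/mol. With 106 steps of this class counted, the shift of the barrier has -0.6 kcal/mol as its median and -1.1 kcal/mol to -0.1 kcal/mol as the span of eight in ten; this step is one of the counted; it lies at the lower edge of that span. As for a further step of this class, take 0.6 kcal/mol off its barrier in the gas phase to estimate the one in the conductor-like model of toluene, in most cases within 0.5 kcal/mol (so far does the span reach from its median); such a margin leaves the continuum model's own error aside; at 0.5 kcal/mol the margin is over half of the median's 0.6 kcal/mol: the rule says which way the barrier shifts rather than how far. On the present step 17.3 kcal/mol less 0.6 kcal/mol comes out at 16.7 kcal/mol, beside 16.2 kcal/mol computed in the conductor-like model of toluene, and that leaves 0.5 kcal/mol, inside the margin; had nothing been taken off, 1.1 kcal/mol would lie between the two.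

How often such an estimate holds was counted on some computed cases of the class; for further cases it may hold less often.

B3LYP-D3(BJ)/def2-SVP puts this step's gas-phase barrier too low: on the same geometries ωB97M-V/def2-TZVP gives 24.9 kcal/mol.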